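`C1[N:1]=[C:8]1[O:4][CH2:9][CH3:2]`

Two bonds have to break here, C2-H2 and C9-O4, and one has to be made, N1-H2. The starting material is `C1[N:1]=[C:8]1[O:4][CH2:9][CH3:2]`: a three-membered ring in which N1 is doubly bonded to C8, and C8 carries an ethoxy group through O4. The ethyl chain runs O4, then C9, then C2, and H2 is one of the hydrogens on the terminal carbon C2. The products are `C1[NH:1][C:8]1=[O:4]` and `[CH2:2]=[CH2:9]`.

Reading the drawings, the hydrogen H2 moves from C2 across to N1. The bond C9-O4 breaks, which sets the two-carbon piece free. In that piece C9-C2 rises to a double bond, giving ethylene. On the other fragment C8-O4 rises to a double bond and becomes a carbonyl group, while C8-N1 drops to a single bond. The small ring itself stays closed on both sides of the arrow. At the saddle point the reacting atoms N1, C8, O4, C9, C2 and H2 form a ring of six atoms.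

The saddle point and the minima on both sides were optimised at B3LYP-D3(BJ)/def2-SVP in the gas phase, and every other level is a single point on those geometries. A chemist who wants to use such a barrier has plain questions. How high is the climb for this loss of ethylene? By how much does the number move when the level changes? Which way does it move? What does the dispersion term do to it?

One convention comes before any energy: what follows is electronic energy at B3LYP-D3(BJ)/def2-SVP in the gas phase wherever nothing else is named, with each barrier counted from the minimum at the reactant end of the path.

The shifts come before the barriers themselves. For the dispersion term, the calculation shows that at B3LYP-D3(BJ)/def2-SVP, in electronic energy, the D3(BJ) dispersion term lowers the barrier, counted from the minimum at the reactant end of the path, by 1.1 kcal/mol. Next in line is a change of level on the same geometries: set against B3LYP-D3(BJ)/def2-SVP, M06-2X/def2-TZVP//B3LYP-D3(BJ)/def2-SVP raises the barrier, counted from the minimum at the reactant end of the path, by 7.4 kcal/mol, both in electronic energy in the gas phase. For the remaining level, set against B3LYP-D3(BJ)/def2-SVP, ωB97M-V/def2-TZVP//B3LYP-D3(BJ)/def2-SVP raises the barrier, counted from the minimum at the reactant end of the path, by 5.2 kcal/mol, both in electronic energy in the gas phase.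

Now the barriers, in the same order of levels. The geometry's own level has a 43.4 kcal/mol barrier in electronic energy above the minimum at the reactant end of the path at B3LYP-D3(BJ)/def2-SVP in the gas phase. With the dispersion term left out, the computed value is a 44.5 kcal/mol barrier in electronic energy above the minimum at the reactant end of the path at B3LYP/def2-SVP//B3LYP-D3(BJ)/def2-SVP in the gas phase. The single points then give a 50.8 kcal/mol barrier in electronic energy above the minimum at the reactant end of the path at M06-2X/def2-TZVP//B3LYP-D3(BJ)/def2-SVP in the gas phase. The remaining one comes out as a 48.6 kcal/mol barrier in electronic energy above the minimum at the reactant end of the path at ωB97M-V/def2-TZVP//B3LYP-D3(BJ)/def2-SVP in the gas phase.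

What does the step cost or return between its two ends? At the geometry's own level the answer is a reaction energy of 7.5 kcal/mol in electronic energy between the minima at the two ends of the path at B3LYP-D3(BJ)/def2-SVP in the gas phase. Leaving out the dispersion term yields a reaction energy of 6.8 kcal/mol in electronic energy between the minima at the two ends of the path at B3LYP/def2-SVP//B3LYP-D3(BJ)/def2-SVP in the gas phase. The next level has a reaction energy of 10.6 kcal/mol in electronic energy between the minima at the two ends of the path at M06-2X/def2-TZVP//B3LYP-D3(BJ)/def2-SVP in the gas phase. The list closes with a reaction energy of 8.4 kcal/mol in electronic energy between the minima at the two ends of the path at ωB97M-V/def2-TZVP//B3LYP-D3(BJ)/def2-SVP in the gas phase.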